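Take `C[Si:8](C)(C)[CH2:2][C:3](c1ccccc1F)=[O:6]>>C[Si:8](C)(C)[O:6][C:3](c1ccccc1F)=[CH2:2]`: Si8-O6 has to form and Si8-C2 has to break. The step drawn here, read from left to right, is a 1,3-shift of a silyl group from carbon to oxygen. The starting material, `C[Si:8](C)(C)[CH2:2][C:3](=[O:6])c1ccccc1F`, is a ketone. Its carbonyl group is C3 double-bonded to O6, and C3 carries two carbon groups: an aromatic ring and the methylene carbon C2. The ring is a benzene ring with a single fluorine, placed on the ring carbon next to the one joined to C3. C2 holds two hydrogens, its bond to C3 and its bond to silicon. Si8 carries three methyl groups, and C2 is its fourth substituent, so silicon starts with four bonds to carbon and none to oxygen. O6 is bonded to C3 alone. Neither side of the arrow has a formal charge, and neither has a ring beyond the aromatic one. Reactant and product are made of the same atoms, with nothing coming in and nothing leaving. The three methyl groups stay on silicon, the two hydrogens stay on C2, and the fluorinated ring stays on C3. Two other bonds change order: C2-C3 rises to a double bond, and C3-O6 drops to a single bond. The product, `[CH2:2]=[C:3]([O:6][Si:8](C)(C)C)c1ccccc1F`, is a silyl enol ether: its new bond joins silicon to O6, its new double bond makes C2 a methylene end, and C3 now bears that double bond, the ring and O6. Electronic energies in the gas phase, barriers from the reactant at its lowest located minimum; both levels on geometries from B3LYP-D3(BJ)/def2-SVP. Between M06-2X/def2-TZVP and ωB97M-V/def2-TZVP this step's barrier moves by -0.5 kcal/mol: from 31.1 kcal/mol to 30.6 kcal/mol. That move has a median of -0.6 kcal/mol in its class (118 steps computed alike) and runs from -0.9 kcal/mol to -0.4 kcal/mol in eight of ten: this step lies inside that span. A next step of this class computed alike: its barrier at M06-2X/def2-TZVP plus the class's median, give or take 0.3 kcal/mol, is what to expect at ωB97M-V/def2-TZVP: it held in eight of ten or more of these steps. On this step itself 31.1 kcal/mol with the median added gives 30.5 kcal/mol, 0.1 kcal/mol from the 30.6 kcal/mol at ωB97M-V/def2-TZVP: within that allowance; taken as it is, the barrier at M06-2X/def2-TZVP misses that at ωB97M-V/def2-TZVP by 0.5 kcal/mol; this step is itself among the 118 steps counted.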